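`O=[S@@:4]1[O:3][CH2:2][CH:9]=[CH:5][C@@H:1]1c1ccoc1`

Everything in this step happens in one ring of six atoms: S4, O3, C2, C9, C5 and C1. Walk round it as drawn. S4 is the sulfur; it carries a second oxygen outside the ring, double-bonded, and it is bonded to O3 on one side and to C1 on the other. O3 is bonded to C2, a methylene carbon. C2 is joined to C9, C9 is double-bonded to C5, and C5 is joined to C1, which carries a furan ring and one hydrogen. The reaction as drawn is `O=[S@@:4]1[O:3][CH2:2][CH:9]=[CH:5][C@@H:1]1c1ccoc1>>O=[S:4]=[O:3].c1cc(/[CH:1]=[CH:5]/[CH:9]=[CH2:2])co1`. As drawn, from left to right, this step is a retro-hetero-Diels-Alder loss of sulfur dioxide from a sultine to a diene.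

Reading the two sides against each other, two bonds break: C1-S4 and C2-O3. The drawn double bond C5-C9 drops to a single bond. C1-C5 rises to a double bond, C9-C2 rises to a double bond, and O3-S4 rises to a double bond. S4 and O3 leave with the outer oxygen as sulfur dioxide, `O=S=O`, and the four carbons C1, C5, C9 and C2 remain as the diene `[CH2:2]=[CH:9]/[CH:5]=[CH:1]/c1ccoc1`. C2 ends as its terminal methylene, and C1 as the carbon that bears the furan ring. In the calculation the transition state is endo, with the reacting atoms in a ring of six.

Two conventions come next. Here the level is B3LYP-D3(BJ)/def2-SVP in the gas phase and the energies are given in electronic energy, unless something else is named; a barrier is counted from the minimum at the reactant end of the path. Likewise, the charges are IAO charges and the bond orders are of Wiberg's kind, in the IAO basis.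

How long are C1-S4 and C2-O3 partway up the climb, and what bond orders do they have there? 25% into the stretch of the path in which the bonds change, the electronic energy at B3LYP-D3(BJ)/def2-SVP in the gas phase stands at 7.9 kcal/mol above the minimum at the reactant end of the path; C1-S4 is 2.16 Å long (bond order 0.60), C2-O3 is 1.47 Å long (0.89).

Where on the path does the transition state lie? The transition state comes at 51% of the stretch of the path in which the bonds change.

How far have the bond changes come by then? Judged by how far the bond changes have come at the transition state, 55% on average (under 40% early, over 60% late), the transition state is central; the per cent of the stretch says where it lies on the way, which is another measure. The path runs in one stage.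

How high is the barrier? The calculation gives a barrier of 18.7 kcal/mol in electronic energy above the minimum at the reactant end of the path at B3LYP-D3(BJ)/def2-SVP in the gas phase. Beside it stands a barrier of 24.2 kcal/mol in electronic energy above the minimum at the reactant end of the path at ωB97M-V/def2-TZVP//B3LYP-D3(BJ)/def2-SVP in the gas phase.

And where do C1-S4 and C2-O3 stand at the close of the stretch in which the bonds change? 100% into the stretch of the path in which the bonds change, the electronic energy at B3LYP-D3(BJ)/def2-SVP in the gas phase stands at 8.0 kcal/mol above the minimum at the reactant end of the path; C1-S4 is 2.73 Å long (bond order 0.08), C2-O3 is 2.65 Å long (0.05).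

At 100% of that stretch the path is not yet at its end: the energy there lies 2.2 kcal/mol above the minimum at the product end of the path. The step has a reaction energy of 5.8 kcal/mol in electronic energy between the minima at the two ends of the path at B3LYP-D3(BJ)/def2-SVP in the gas phase.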